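The question is which bonds the step `ClC=[C:7]=[O:4].C[C:5](Cl)=[C:8]=O>>C[C@@:5]1(Cl)/[C:7](=C/Cl)[O:4][C:8]1=O` makes and breaks, and what stands at its reacting atoms.

The step drawn here, read from left to right, is a [2+2] cycloaddition of two ketenes to a 4-alkylidene beta-lactone (the diketene type).

C5-C7 and C8-O4 are the two bonds to be made, and they are new on the product side. No bond is gone outright: C5-C8 drops to a single bond, and C7-O4 drops to a single bond. On the left stand two ketenes. In one, C7 is the central carbon, doubly bonded to O4 and to a carbon bearing a chlorine and a hydrogen. In the other, C8 is the central carbon, doubly bonded to its oxygen and to C5, and C5 bears a methyl group and a chlorine. On the right stands one molecule with a four-membered ring. C5 has four different substituents, the methyl group, the chlorine, C7 and C8, and is drawn with a defined configuration. C8 is a carbonyl carbon. C7 bears an exocyclic double bond to the carbon with the chlorine and the hydrogen, drawn with a defined geometry.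

Reaction energies are differences between the separate, relaxed molecules of the two sides; all energies are electronic energies in the gas phase; only the level of the energy changes: the geometries are those of B3LYP-D3(BJ)/def2-SVP. At M06-2X/def2-TZVP this step's reaction energy is -37.6 kcal/mol; at ωB97M-V/def2-TZVP it is -39.5 kcal/mol: a shift of -1.9 kcal/mol. Over 134 counted steps of this class, the median shift is -1.9 kcal/mol and eight of ten fall between -2.5 kcal/mol and -1.3 kcal/mol; this step is among those counted and lies inside that span. On a further step of the class, take 1.9 kcal/mol off the value at M06-2X/def2-TZVP, and the result estimates its reaction energy at ωB97M-V/def2-TZVP, allowing 0.6 kcal/mol (how far the span above reaches from its median); what the margin covers is the shift's spread among the counted steps, not the error of either level. On this step -37.6 kcal/mol less 1.9 kcal/mol gives -39.5 kcal/mol, which is the value computed at ωB97M-V/def2-TZVP to the tenth.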